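In `C[O:2][C:1][CH2:3]C1CCC1>>C[O:2]/[CH:1]=[CH:3]\C1CCC1`, which bonds have to be made and broken, and between which atoms?

One bond has to be made, H3-C1, and one has to be broken, H3-C3. The step drawn here, read from left to right, is a 1,2-shift of hydrogen in a singlet carbene.

Let us read the reactant along its chain, from the left. A methyl group sits on O2, and O2 carries two single bonds, one to that methyl carbon and one to C1. C1 is the carbene carbon: as drawn it has two neighbours, O2 and C3, and it bears no hydrogen. The methoxy group is therefore the one substituent on C1 besides the chain. C3 is a saturated carbon with four single bonds: to C1, to H3, to a second hydrogen, and to a carbon of the cyclobutyl group. That group is a ring of four carbon atoms, and none of its bonds stands among the bonds that change. No atom in the drawing has a formal charge.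

Now look at the hydrogen in question. H3 starts on C3, and its new partner, C1, is the atom directly bonded to C3, so the atom that changes partners stays on the same pair of neighbouring carbons. The second hydrogen on C3 stays where it is. Between O2 and C1 the drawing has a single line on both sides of the arrow. Reactant and product are isomers: nothing enters and nothing leaves.

The product is an enol ether. C3-C1 rises to a double bond, C1 now bears O2 and the former H3, and C3 now bears one hydrogen and the cyclobutyl group.

Counted from the reactant at its lowest located minimum; in this class one molecule passes through the saddle point; all at B3LYP-D3(BJ)/def2-SVP, geometries and harmonic frequencies too, as an ideal gas at 298.15 K and 1 atm. From electronic to Gibbs free energy a barrier adds three changes: zero-point energy, thermal enthalpy, and entropy times minus the temperature. The barrier goes from 20.9 kcal/mol in electronic energy to 18.2 kcal/mol in free energy: by -2.7 kcal/mol. By itself the entropy term is -0.3 kcal/mol: on one molecule's way to the saddle point, translation and nearly all rotation stay as they were. Four in five of 117 counted reactions of the class show a correction from -2.6 kcal/mol to -0.8 kcal/mol, median -1.6 kcal/mol; here it lies under that range. For a further reaction of the class: its electronic barrier less 1.6 kcal/mol, margin 1.0 kcal/mol: enough in at least four of five counted reactions. For this reaction the median correction gives 19.3 kcal/mol, the computed barrier 18.2 kcal/mol: a gap of 1.1 kcal/mol, outside the margin.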